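`CC[C:6]([CH:5]=[CH2:8])=[CH2:3].NC(=O)[CH:1]=[CH2:2]>>CC[C:6]1=[CH:5][CH2:8][CH2:2][C@H:1](C(N)=O)[CH2:3]1`

`CO[C:6]([CH:5]=[CH2:8])=[CH2:3].NC(=O)[CH:1]=[CH2:2]>>CO[C:6]1=[CH:5][CH2:8][CH2:2][C@H:1](C(N)=O)[CH2:3]1`

Each of the two reactions drawn here, read from left to right, is a Diels-Alder reaction.

Same in both the ethyl member and the methoxy member: the dienophile is acrylamide, a terminal alkene with its carbamoyl group on C1 and a bare methylene end at C2. The diene is a four-carbon chain running C8, C5, C6, C3, with double bonds C8-C5 and C6-C3 and the single bond C5-C6 between them. Two new bonds form, C8-C2 and C3-C1, and they close the ring. Nothing breaks outright: C8-C5, C6-C3 and C2-C1 each drop to a single bond, and C5-C6 rises to a double bond.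

The one thing swapped is the group on C6. In the ethyl member it is an ethyl group, attached through its methylene carbon; in the methoxy member it is a methoxy group, attached through its oxygen. Note for later: C6 is an inner carbon of the diene. It gets no new bond itself, but it sits right next to C3, which does.

Products: six-membered carbocycles, ring order C1, C3, C6, C5, C8, C2, with the one ring double bond at C5-C6. The swapped group stays on C6, and the carbamoyl group stays on C1, a stereocentre as drawn.

The level and the medium stay the same throughout: B3LYP-D3(BJ)/def2-SVP, in the gas phase; a gap is called only where it is larger than 1.0 kcal/mol; the two barriers have one kind of zero: the separated molecules; no structure is optimised anew for the other kind of energy: geometries and harmonic frequencies are those of B3LYP-D3(BJ)/def2-SVP; for the free energies every molecule counts as an ideal gas at 1 atm and 298.15 K; the free energy, unlike the electronic energy, counts that two separate molecules give up free motion to reach one saddle point.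

The barriers in electronic energy are 10.0 kcal/mol for the ethyl member and 11.7 kcal/mol for the methoxy member: the ethyl member has the lower one, by 1.7 kcal/mol.

The ethyl member comes to a barrier of 24.3 kcal/mol in free energy, the methoxy member to one of 27.1 kcal/mol, a gap of 2.8 kcal/mol with the ethyl member as the lower.

The barriers move by +14.3 kcal/mol for the ethyl member and by +15.4 kcal/mol for the methoxy member between electronic energy and free energy; the methoxy member's barrier less the ethyl member's makes a gap of +1.7 kcal/mol before the change and of +2.8 kcal/mol after, a move of 1.1 kcal/mol.

With 3,505 pairs of 3,749 reactions of this class counted, by size, the median move is 15.0 kcal/mol for a barrier and 0.3 kcal/mol for a gap, and eight gaps of ten move by 0.7 kcal/mol or less; where the gap is called in electronic energy, in 2,051 pairs, the order holds in free energy in 1,832, turns in 1 and is too close to call in 218; this pair is one of those counted.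

Should a further pair of this class come up, the estimate of the gap in free energy is the gap in electronic energy, to within 0.7 kcal/mol in eight cases of ten; a barrier by itself moves by 15.0 kcal/mol in the median, at least twice as far as a gap (0.3 kcal/mol); these numbers leave aside how near the harmonic treatment comes to the truth.

With 1.1 kcal/mol, the move of this pair's gap lies beyond the 0.7 kcal/mol that eight of ten keep; and the order stands: the lower barrier is the ethyl member's in electronic energy and in free energy.

How often such an estimate holds was counted on some computed cases of the class; for further cases it may hold less often.

Outside that comparison, on the same geometries, the more reliable ωB97M-V/def2-TZVP gives electronic barriers of 17.1 kcal/mol for the ethyl member and 19.4 kcal/mol for the methoxy member.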